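`O=c1o[cH:9][c:2](C(F)(F)F)[cH:3][cH:4]1.O=[N+]([O-])c1ccc([C:7]#[CH:5])cc1>>O=C1O[C@H:9]2[C:2](C(F)(F)F)=[CH:3][C@@H:4]1[CH:5]=[C:7]2c1ccc([N+](=O)[O-])cc1`

`O=c1o[cH:9][c:2](C(F)(F)F)[cH:3][cH:4]1.c1ccc([C:7]#[CH:5])nc1>>O=C1O[C@@H:9]2[C:2](C(F)(F)F)=[CH:3][C@H:4]1[CH:5]=[C:7]2c1ccccn1`

Each of the two reactions drawn here, read from left to right, is a Diels-Alder reaction of a 2-pyrone with an alkyne.

What stays the same in the 4-nitrophenyl member and the 2-pyridyl member is the ring partner, the pyrone: a six-membered ring that holds one ring oxygen and a lactone carbonyl, with a trifluoromethyl group on C2. C9 is the ring carbon bonded to the ring oxygen, and C4 is the ring carbon bonded to the carbonyl carbon. The other partner in each reaction is a terminal alkyne, with a hydrogen on C5 and a ring substituent on C7.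

Two bonds form in both reactions: C4-C5 and C9-C7. As drawn, no bond breaks. Within the pyrone, C3-C2 rises to a double bond, C4-C3 drops to a single bond and C2-C9 drops to a single bond. In the alkyne, C5-C7 drops to a double bond.

One group changes, and it sits directly on C7, an atom that gains a bond. In the 4-nitrophenyl member it is a benzene ring with a nitro group on the carbon opposite the point of attachment. In the 2-pyridyl member it is a pyridine ring, attached through the carbon next to the ring nitrogen.

Each product is a bridged bicyclic lactone: a six-membered carbon ring with two double bonds, spanned by the lactone unit. The trifluoromethyl group stays on C2 and the changed group stays on C7, with C9 between them.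

The two barriers have one kind of zero: the separated molecules; a gap is called only where it is larger than 1.0 kcal/mol; every barrier below is an electronic energy in the gas phase; the energies at both levels rest on the geometries optimised at B3LYP-D3(BJ)/def2-SVP.

At B3LYP-D3(BJ)/def2-SVP the barrier is 17.2 kcal/mol for the 4-nitrophenyl member and 14.1 kcal/mol for the 2-pyridyl member: the two lie 3.1 kcal/mol apart, and the 2-pyridyl member has the lower barrier.

At ωB97M-V/def2-TZVP, the 4-nitrophenyl member has a barrier of 22.6 kcal/mol and the 2-pyridyl member one of 19.6 kcal/mol: the 2-pyridyl member has the lower one, by 3.0 kcal/mol.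

From B3LYP-D3(BJ)/def2-SVP to ωB97M-V/def2-TZVP the 4-nitrophenyl member's barrier moves by +5.4 kcal/mol and the 2-pyridyl member's by +5.5 kcal/mol; the gap, the 2-pyridyl member's barrier less the 4-nitrophenyl member's, goes from -3.1 kcal/mol to -3.0 kcal/mol: a move of 0.1 kcal/mol.

Over 533 counted pairs, made of 315 reactions of this class, 4.6 kcal/mol is the median size of a barrier's move and 0.6 kcal/mol that of a gap's; eight of ten gaps move by 1.4 kcal/mol or less; of the 344 pairs whose gap is called at B3LYP-D3(BJ)/def2-SVP, the order is kept at ωB97M-V/def2-TZVP by 251, turned round by 14 and too close to call for 79; this pair is one of those counted.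

For a further pair of this class, the gap at B3LYP-D3(BJ)/def2-SVP stands for the gap at ωB97M-V/def2-TZVP, give or take 1.4 kcal/mol in eight cases of ten; the barriers themselves move at least twice as far: 4.6 kcal/mol in the median against 0.6 kcal/mol; what is counted is how the change of level carries through a pair, not the error of either level.

Here the gap moves by 0.1 kcal/mol and so lies within the 1.4 kcal/mol that eight of ten keep; the pair's order holds: the 2-pyridyl member has the lower barrier at B3LYP-D3(BJ)/def2-SVP and at ωB97M-V/def2-TZVP.

How often such an estimate holds was counted on some computed cases of the class; for further cases it may hold less often.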